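The bonds to make and break can be read from `[H]/N=[CH:5]\[CH3:9].[H]/[N:6]=[CH:4]/C(C)C>>N=[C:5]=[CH2:9].CC(C)[CH2:4][NH2:6]`. C4-H5 forms and N6-H9 forms, while C5-H5 breaks and C9-H9 breaks. C9-C5 rises to a double bond, and C4-N6 drops to a single bond. In `[H]/N=[CH:5]\[CH3:9]`, C5 carries H5 and the methyl carbon C9 carries H9; in `[H]/[N:6]=[CH:4]/C(C)C`, C4 is doubly bonded to N6. H5 passes from C5 to C4, and H9 passes from C9 to N6.

Do these changes belong to a single step? In the calculation they do, and at the saddle point of that step the reacting atoms form a ring of six atoms. The saddle point and the minima on both sides were optimised at B3LYP-D3(BJ)/def2-SVP. Every other level used here is a single point on those geometries.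

Two questions are open. How high is the barrier, and how far does its number differ from one level to the next? The level is B3LYP-D3(BJ)/def2-SVP in the gas phase and the energies are given in electronic energy, unless something else is named; a barrier is counted from the separated molecules. For the geometry's own level, the calculation gives a 49.4 kcal/mol barrier in electronic energy above the separated molecules at B3LYP-D3(BJ)/def2-SVP in the gas phase. Between the two sides of the step stands a reaction energy in electronic energy between the separate, relaxed molecules of the two sides at B3LYP-D3(BJ)/def2-SVP in the gas phase that comes to 11.8 kcal/mol.

What remains when the dispersion term is taken away on these same geometries? The step now costs a 55.3 kcal/mol barrier in electronic energy above the separated molecules at B3LYP/def2-SVP//B3LYP-D3(BJ)/def2-SVP in the gas phase. For the two sides, the result is a reaction energy in electronic energy between the separate, relaxed molecules of the two sides at B3LYP/def2-SVP//B3LYP-D3(BJ)/def2-SVP in the gas phase that comes to 12.1 kcal/mol. And how much of the barrier number belongs to the dispersion term? At B3LYP-D3(BJ)/def2-SVP, in electronic energy, the D3(BJ) dispersion term lowers the barrier, counted from the separated molecules, by 5.8 kcal/mol.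

One level is left. What does it give for the same saddle point and the same minima? Here the step costs a 59.1 kcal/mol barrier in electronic energy above the separated molecules at ωB97M-V/def2-TZVP//B3LYP-D3(BJ)/def2-SVP in the gas phase. The two sides are separated by a reaction energy in electronic energy between the separate, relaxed molecules of the two sides at ωB97M-V/def2-TZVP//B3LYP-D3(BJ)/def2-SVP in the gas phase that comes to 11.3 kcal/mol. How large is the shift in the barrier against the geometry's own level? Set against B3LYP-D3(BJ)/def2-SVP, ωB97M-V/def2-TZVP//B3LYP-D3(BJ)/def2-SVP raises the barrier, counted from the separated molecules, by 9.7 kcal/mol, both in electronic energy in the gas phase.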